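`N[C:2](=O)/[C:6](O)=[CH:9]\[OH:3]`

Which bonds have to be made and broken among C2, O3, C6 and C9 in `N[C:2](=O)/[C:6](O)=[CH:9]\[OH:3]>>N[C:2](=O)[OH:3].O[C:6]#[CH:9]`?

In this step, as in every member of its class, a carbon-oxygen bond forms, a carbon-carbon bond breaks, a carbon-oxygen bond breaks and a carbon-carbon double bond becomes a triple bond; the members are steps that start from one molecule, all from a public data set and recomputed here. For the class it counts which bonds change and which of them share an atom, nothing else in the molecule; no member has more than 10 non-hydrogen atoms.

What does the one molecule of the reactant hold at these atoms? `N[C:2](=O)/[C:6](O)=[CH:9]\[OH:3]` is a primary amide joined to an enediol unit. C2 is the amide carbon: it bears an amino group and a carbonyl oxygen, and C2-C6 links it to the double bond. C6 bears a hydroxyl group and is double-bonded to C9. C9 bears one hydrogen and the hydroxyl oxygen O3. As drawn, C2 and O3 stand cis across C6-C9.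

Which atom changes partner? O3 does: C9-O3 breaks and C2-O3 forms, while C2-C6 breaks and the molecule comes apart in two. C6-C9 rises to a triple bond.

What is new in the products? `N[C:2](=O)[OH:3]` is carbamic acid, in which C2 now bears the hydroxyl oxygen O3 beside its amino group and carbonyl oxygen. `[CH:9]#[C:6]O` is hydroxyacetylene, with the hydroxyl group on C6 and the hydrogen on C9.

What shape do the reacting atoms take at the saddle point? There C2, C6, C9 and O3 form a ring of four atoms.

Barriers from the minimum at the reactant end of the path, in electronic energy, in the gas phase, on geometries optimised at B3LYP-D3(BJ)/def2-SVP. From B3LYP-D3(BJ)/def2-SVP to ωB97M-V/def2-TZVP this step's barrier goes from 95.2 kcal/mol to 92.3 kcal/mol: by -2.9 kcal/mol. Of its class 87 steps are computed alike: for them that move has a median of +0.3 kcal/mol, and eight of ten lie between -4.0 kcal/mol and +4.1 kcal/mol: this step lies inside that span. A small median move, +0.3 kcal/mol: the allowance is what to mind; for a next step of this class computed alike, add the class's median to its barrier at B3LYP-D3(BJ)/def2-SVP and allow 4.3 kcal/mol either way for the barrier at ωB97M-V/def2-TZVP: eight of ten or more of the counted steps lay inside. With nothing added this step's barriers at B3LYP-D3(BJ)/def2-SVP and at ωB97M-V/def2-TZVP lie 2.9 kcal/mol apart; adding the median gives 95.5 kcal/mol and leaves 3.2 kcal/mol: within the allowance; here the barrier at B3LYP-D3(BJ)/def2-SVP taken as it is lies nearer than the sum. This step belongs to the 87 steps counted.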